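Look with me at the structures before anything else: `C[C:2](C#N)=[CH2:5].C[O:4][CH3:6]>>C[O:4][C:2](C)(C#N)[CH2:5][CH3:6]`. What sits at the reacting atoms? C2 carries a methyl group and a cyano group beside its double bond to C5, and C5 is a methylene end with two hydrogens. O4 sits between two methyl groups, and C6 is the carbon of one of them.

What changes in this step is this: a carbon-carbon bond forms, a carbon-oxygen bond forms, a carbon-oxygen bond breaks and a carbon-carbon double bond becomes a single bond; the class of this step holds steps that start from two molecules, taken from a public data set and computed anew, that share one pattern of such changes with it. Membership goes by the changing bonds and by which of them share an atom, not by what else the molecules bear; the largest member has 10 non-hydrogen atoms.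

Now to your own case. What are the two molecules? One is methacrylonitrile, a nitrile with its cyano group on the substituted carbon of a terminal double bond. The other is dimethyl ether, and you have nothing in it but an oxygen and two methyl groups. Which bonds change, and between which atoms? In the ether, C6-O4 breaks. Where do the two fragments of the ether end up? On the two carbons of the double bond: O4-C2 is a new bond on the substituted carbon, C6-C5 is a new bond on the methylene end, and C2-C5 drops to a single bond. At the saddle point the reacting atoms form a ring of four atoms. And what is new in the product? C2 now bears a methoxy group through O4, which gives it four non-hydrogen neighbours, and C5 now bears C6 as a methyl group, with C5 and C6 forming an ethyl group on C2.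

One level throughout, B3LYP-D3(BJ)/def2-SVP, geometries and harmonic frequencies included; 298.15 K, ideal gases at 1 atm each; in this class two molecules meet at the saddle point; each barrier is taken from the separated molecules. Three terms lead from the electronic barrier to the free energy of activation: zero-point energy, thermal enthalpy, and minus the temperature times the entropy, each as a change. A correction of +9.2 kcal/mol leads from this step's barrier of 78.3 kcal/mol in electronic energy to 87.5 kcal/mol in free energy. Taken alone the entropy term amounts to +10.8 kcal/mol; joining two freely moving molecules into one unit at the saddle point trades translation and rotation for vibration. In the 170 steps counted for this class the median correction is +12.6 kcal/mol, four in five from +9.8 kcal/mol to +14.2 kcal/mol; this step's correction lies under that range. To estimate a further step of this class, add 12.6 kcal/mol to its electronic barrier and expect to be within 2.8 kcal/mol, as for at least four in five counted steps. For this step the sum is 90.9 kcal/mol, the computed barrier 87.5 kcal/mol: a gap of 3.4 kcal/mol, outside the margin.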